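The bond to make in `COc1cccc([N+:8]([C-:4](C)[CH:7]=[CH2:6])=[CH2:9])c1>>COc1cccc([N:8]2[C:4](C)=[CH:7][CH2:6][CH2:9]2)c1` is C9-C6, and no bond has to break outright. Around it the drawing shifts electrons: N8-C9 drops to a single bond, C7-C6 drops to a single bond, and C4-C7 rises to a double bond. The step drawn here, read from left to right, is a 1,5-electrocyclisation of a C-vinyl azomethine ylide.

Now, what sits where. C9 is an unsubstituted methylene end on N8, and C6 is an unsubstituted methylene end on C7. C7 carries one hydrogen. C4 holds the methyl group and the formal negative charge. N8 holds the formal positive charge and the aryl ring, whose methoxy group stands meta to the nitrogen. The product is neutral, with a five-membered ring containing that nitrogen.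

Questions for myself. How far apart are C9 and C6 at the saddle point? How much of the new bond exists by then? Do the bonds around it move along with it? Do the two methylene ends differ in charge, and does that charge change on the way? How high is the climb, and where does the step end?

The optimised saddle point has C9-C6 measuring 2.51 Å at the transition state, and the closed ring has C9-C6 measuring 1.54 Å at the product end of the path. By bond order is meant the Wiberg bond order in the IAO basis, by charge the IAO charge, at B3LYP-D3(BJ)/def2-SVP. On that count, C9-C6 has made 27% of its change in bond order at the transition state. In absolute terms, the saddle point has C9-C6 with a bond order of 0.40. The bonds around it stand at N8-C9 with a bond order of 1.28, C7-C6 with a bond order of 1.49 and C4-C7 with a bond order of 1.46.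

On to the two ends of the new bond. One runs from -0.34 e on C9 at the reactant end of the path to -0.27 e on C9 at the transition state. The other runs from -0.36 e on C6 at the reactant end of the path to -0.34 e on C6 at the transition state.

Where does this structure lie between reactant and product, and is anything else on the path? The transition state is early, and the path has a single stage.

Now the energies. Unless something else is named, an energy here is an electronic energy at ωB97M-V/def2-TZVP on geometries from B3LYP-D3(BJ)/def2-SVP in the gas phase and a barrier is counted from the reactant at its lowest located minimum. For the climb itself, on the geometries optimised at B3LYP-D3(BJ)/def2-SVP, the saddle point's and those of the minima on both sides, the barrier in electronic energy above the reactant at its lowest located minimum in the gas phase comes to 11.5 kcal/mol at B3LYP-D3(BJ)/def2-SVP, 11.4 kcal/mol at M06-2X/6-311+G(d,p), 10.3 kcal/mol at ωB97X-D/def2-SVP, 11.3 kcal/mol at ωB97X-D/def2-TZVP and 10.2 kcal/mol at ωB97M-V/def2-TZVP.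

And with a medium around the molecule? In the polar case, the barrier, counted from the reactant at its lowest located minimum, moves by 0.5 kcal/mol on the way from the gas phase into the SMD (solvation model based on density) continuum model of acetonitrile, at B3LYP-D3(BJ)/def2-SVP, in electronic energy: the two values count as about the same. In the nonpolar case, the barrier, counted from the reactant at its lowest located minimum, moves by 0.2 kcal/mol on the way from the gas phase into the SMD (solvation model based on density) continuum model of toluene, at B3LYP-D3(BJ)/def2-SVP, in electronic energy: the two values count as about the same.

Last question, the end of the step: the ring closure comes out at a reaction energy of -47.1 kcal/mol in electronic energy between the reactant and the product, each at its lowest located minimum at ωB97M-V/def2-TZVP//B3LYP-D3(BJ)/def2-SVP in the gas phase.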